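Notes to self on this substitution, starting from the drawing: `CC[O-:5].C1CC1[CH2:3][Br:9]>>CC[O:5][CH2:3]C1CC1.[Br-:9]`. The oxygen O5 carries the formal negative charge and sits at the end of an ethyl group. The carbon C3 is a methylene carbon with two hydrogens; on one side it bears Br9, on the other a three-membered carbocycle. For naming, partner A is `CC[O-:5]`, which bears O5, and partner B is `[Br:9][CH2:3]C1CC1`, which bears C3 and Br9. Two bonds change: O5-C3 forms and C3-Br9 breaks, and the bromine leaves as an anion.

What would one say from the structures alone? The forecaster reasoned that a primary carbon is easy to reach and that the small ring next to it should add only a little to the climb. It reasoned that the leaving group is good and the nucleophile strong. The forecaster argued that the continuum should stabilise the localised charge of the free alkoxide over the spread-out charge at the saddle point, so it expected a barrier pushed up somewhat by that. For the geometry, the forecaster pictured the breaking bond as clearly stretched and expected the forming bond to be still long. The forecaster thought that the stretched bond to a soft, diffuse bromine should be the one further along in bond order.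

Now the optimised saddle point. As for the course, the path runs in one stage, and the stationary point has a single imaginary frequency of 309i cm-1. The geometry there shows O5-C3 at 2.45 Å and C3-Br9 at 2.36 Å at the transition state. For reference, the path starts from a C3-Br9 distance of 2.02 Å at the reactant end of the path and ends with an O5-C3 distance of 1.42 Å at the product end of the path. On the oxygen side, the blind forecast of 2.05 Å for O5-C3 at the transition state came out 0.40 Å too short. The forecast of 2.48 Å for C3-Br9 came out 0.12 Å too long, which counts as a hit.

How far has each bond come? A convention to keep in mind: bond orders are Wiberg bond orders in the IAO basis and charges are IAO charges, at B3LYP-D3(BJ)/ma-def2-SVP (with p functions on hydrogen). In the calculation, O5-C3 has covered 17% of the way to its product bond order at the transition state, and C3-Br9 has covered 38% of the way to its product bond order. Regarding the pair, the blind forecast that C3-Br9 would be further along than O5-C3 at the transition state has the numbers leaning in its favour: they put C3-Br9 ahead, though not by enough on every measure for a firm call. Averaged, the two forming and breaking bonds have made 27% of their change in bond order on average at the transition state; this is an early transition state.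

Where does the charge sit? The oxygen goes from -0.97 e on O5 at the reactant end of the path to -0.87 e on O5 at the transition state. The bromine goes from -0.20 e on Br9 at the reactant end of the path to -0.54 e on Br9 at the transition state.

Which partner gives electrons? On the frontier orbitals, the gap from the HOMO of partner B to the LUMO of partner A at B3LYP-D3(BJ)/ma-def2-SVP (with p functions on hydrogen), 8.3 eV, is larger than the gap from the HOMO of partner A to the LUMO of partner B at B3LYP-D3(BJ)/ma-def2-SVP (with p functions on hydrogen), 4.2 eV.

Finally the energies, with the convention written down: barriers are counted from the separated molecules; the geometries were optimised in that medium too; unless something else is named they are given in electronic energy, in a conductor-like polarizable continuum model of acetonitrile, at ωB97M-V/def2-TZVP//B3LYP-D3(BJ)/ma-def2-SVP (with p functions on hydrogen). The climb comes out as a barrier of 5.2 kcal/mol in electronic energy above the separated molecules at ωB97M-V/def2-TZVP//B3LYP-D3(BJ)/ma-def2-SVP (with p functions on hydrogen) in a conductor-like polarizable continuum model of acetonitrile. For the height, the blind forecast of 15.5 kcal/mol for the barrier in electronic energy above the separated molecules at ωB97M-V/def2-TZVP//B3LYP-D3(BJ)/ma-def2-SVP (with p functions on hydrogen) in a conductor-like polarizable continuum model of acetonitrile came out 10.3 kcal/mol too high. The step ends with a reaction energy of -54.5 kcal/mol in electronic energy between the separate, relaxed molecules of the two sides at ωB97M-V/def2-TZVP//B3LYP-D3(BJ)/ma-def2-SVP (with p functions on hydrogen) in a conductor-like polarizable continuum model of acetonitrile.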